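The drawing comes first: `C[Si](C)(C)[C:1](=[CH2:6])[CH2:5][O:2][S@@:8](C)=O>>C[Si](C)(C)[C:1]([CH2:6][S@:8](C)(=O)=[O:2])=[CH2:5]`. A trimethylsilyl group sits on C1, and C1 has two methylene neighbours, C6 and C5. As drawn, from left to right, this step is a [2,3] rearrangement of an allyl sulfinate to an allyl sulfone. In the reactant C1 is double-bonded to C6, and C5 carries O2, which links it to the sulfur S8. Besides O2, S8 bears a methyl group and one doubly bound oxygen. In the product S8 sits on C6 and bears the methyl group and two doubly bound oxygens, one of them O2; S8 has three neighbours in the reactant and four in the product. The new bond C6-S8 forms and the bond C5-O2 breaks. C1-C5 rises to a double bond, C6-C1 drops to a single bond, and O2-S8 rises to a double bond. At the saddle point the reacting atoms C6, C1, C5, O2 and S8 form a ring of five atoms. The structures are the gas-phase ones throughout, and a solvent model is laid on them in single-point calculations; all barriers rest on electronic energies from B3LYP-D3(BJ)/def2-SVP; as its zero a barrier has the reactant at its lowest located minimum. The barrier of this step is 33.7 kcal/mol in the gas phase, 30.8 kcal/mol in a conductor-like polarizable continuum model of acetonitrile: the change of medium shifts the barrier by -2.9 kcal/mol. In the class as counted, 96 steps, the shift of the barrier has -3.2 kcal/mol as its median and -4.4 kcal/mol to -2.5 kcal/mol as the span of eight in ten; this step, itself counted, lies within that span. As for a further step of this class, take 3.2 kcal/mol off its barrier in the gas phase to estimate the one in the conductor-like model of acetonitrile; the margin that goes with the estimate is 1.2 kcal/mol (so far does the span reach from its median); the margin takes up the spread of the shift: how near a continuum model comes to a real solvent is another matter. Taking this step as the case, 33.7 kcal/mol less 3.2 kcal/mol is 30.5 kcal/mol, and the calculation in the conductor-like model of acetonitrile has 30.8 kcal/mol; the gap, 0.3 kcal/mol, lies inside the margin; the barrier in the gas phase, left as it is, lies 2.9 kcal/mol from the value computed in the conductor-like model of acetonitrile.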